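Student: In this ring contraction of a trimethylated five-membered ring, what happens to the bonds along the path, and how high does the climb get?

Start with what is drawn. The reactant `C[c:6]1[n:7][cH:9][c:2](C)[n:1]1C` is a five-membered ring holding two nitrogens, N1 and N7, with C6 standing between them. N1 carries a methyl group, and so do its two ring neighbours, C6 and C2. C9 bears only a hydrogen and links C2 to N7. The product `C/[C:6]([N:7]1[CH:9]=[C:2]1C)=[N:1]\C` keeps all the atoms. The bond N1-C2 breaks, and a new bond C2-N7 forms, so N7, C9 and C2 now make a three-membered ring. N1 is left outside that ring, and N1-C6 rises to a double bond while C6-N7 drops to a single bond. The reacting atoms N1, C2, N7 and C6 form a ring of four atoms at the transition state.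

What would one say from the structures alone? A forecaster reasoned that the reactant is a specially stabilised ring, and it reasoned that the small ring of the product would lie at a much greater energy. The barrier should then be at least the reaction energy and somewhat above it, the forecaster thought. On the sequence, the forecaster argued that C6 keeps N1 and N7 apart, so that C2 would have to let go of N1 before it could come close to N7. The forecaster pictured both changes within one continuous motion through one transition state. The forecaster concluded that a product of such great energy should give a late transition state.

Now walk the path. Two conventions come in here. For the energies, barriers are counted from the minimum at the reactant end of the path; unless something else is named they are given in electronic energy, in the gas phase, at B3LYP-D3(BJ)/def2-SVP. For the bonds, the bond orders are of Wiberg's kind, in the IAO basis and the charges are IAO charges.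

Look at C2 and its two nitrogen partners at a point partway up the climb: 26% into the stretch of the path in which the bonds change, the electronic energy at B3LYP-D3(BJ)/def2-SVP in the gas phase stands at 68.1 kcal/mol above the minimum at the reactant end of the path; C2-N7 is 2.33 Å long (bond order 0.12), N1-C2 is 2.00 Å long (0.73).

Next, go to the top of the path and look at the same two distances again. There, 75% into that stretch the energy stands at 108.7 kcal/mol; C2-N7 is 2.05 Å long (bond order 0.59), N1-C2 is 2.56 Å long (0.12).

Where on the path is the top? The calculation says that the transition state lies at 74% of the stretch of the path in which the bonds change. On the position: the blind forecast that the transition state would be late holds: judged by how far the bond changes have come, the transition state is late.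

Do the two bonds change as one? The calculation finds that N1-C2 reaches half of its change at 36% of the stretch of the path in which the bonds change, while C2-N7 reaches half of its change at 66% of that stretch. On the sequence: the blind forecast that N1-C2 would change before C2-N7 along the path holds: along the path C2-N7 lags behind N1-C2. On the shape of the path: the forecast that the path would run in one stage holds: the path has a single stage.

That leaves the height. For the climb the calculation gives a barrier in electronic energy above the minimum at the reactant end of the path at B3LYP-D3(BJ)/def2-SVP in the gas phase that comes to 108.7 kcal/mol. A second treatment on the same geometry gives a barrier in electronic energy above the minimum at the reactant end of the path at ωB97M-V/def2-TZVP//B3LYP-D3(BJ)/def2-SVP in the gas phase that comes to 110.7 kcal/mol. On the height: the blind forecast of 85.0 kcal/mol for the barrier in electronic energy above the minimum at the reactant end of the path at B3LYP-D3(BJ)/def2-SVP in the gas phase was 23.7 kcal/mol too low.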